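How high is the barrier of this step at palladium, and what shape does the metal centre take on the way over it? The drawing gives both ends: `[Pd+:6]([c:1]1cn(Cc2ccc(F)cc2)c(=O)c(NC(C2CCCCCC2)=O)c1C)(<-[P:2](C(C)(C)C)(C(C)(C)C)C(C)(C)C)<-[OH:3][B-:5](O)(O)[c:4]1sccc1>>[Pd:6](<-[P:2](C(C)(C)C)(C(C)(C)C)C(C)(C)C)([c:4]1sccc1)([c:1]1c(c(c(n(c1)Cc1ccc(F)cc1)=O)NC(=O)C1CCCCCC1)C)<-[OH:3][B:5](O)O`. A neural network potential named OrbMol v2 provided the energies and coordinates. In the first structure Pd6 holds a pyridone ring through C1. That ring bears a methyl group beside C1, an amide nitrogen carrying a cycloheptane carbonyl group, and a fluorobenzyl group on the ring nitrogen. Besides this, Pd6 carries tri-tert-butylphosphine through P2. O3 links Pd6 to B5, and B5 also carries hydroxyl groups and a thiophene ring, attached through C4, the ring carbon next to sulfur. At the start C4 is bound to B5 and already reaches the fourth site on Pd6. What happens here is an aryl transfer from boron to palladium (a transmetalation). C4 leaves B5 for Pd6. In the second structure Pd6 holds C1, C4, P2 and O3, and B5 carries only its oxygens. The potential was built to copy ωB97M-V in def2-TZVPD. The drawing leaves the path open. How far has C4 travelled at the transition state? Pd6-C4 comes to 2.10 Å in the transition state, against 2.34 Å before the step and 2.02 Å after the step. C4-B5 is 1.65 Å before the step and 2.03 Å at the saddle. Which groups face each other across the metal? At the saddle point C4 stands opposite P2, and O3 opposite C1. The angle P2-Pd6-C4 passes from 173° at the saddle to 177° after the step. At the saddle point the angle C1-Pd6-C4 comes to 86°; it is 97° before the step and 81° after the step. What becomes of the oxygens around boron? The total of the angles between the oxygens at B5 goes from 330° before the step to 346° at the saddle point and to 360° after the step. B5-O3 reads 1.47 Å in the transition structure, against 1.55 Å before the step and 1.40 Å after the step. That leaves the energies, and with them the answer to the opening question. Gas-phase electronic energy is meant, measured from the first minimum, if nothing else is said. The step has to climb an 8.4 kcal/mol barrier in electronic energy. The barrier belongs to a single initial conformer. The second minimum sits 7.5 kcal/mol below the first in electronic energy. That second minimum needs 15.9 kcal/mol in electronic energy for the reverse step. At the same saddle point the calculation gives 6.3 kcal/mol as the free energy of activation at 298 K (low modes treated after Grimme), and the free energy of the step at 298 K comes to -9.0 kcal/mol. Only this step of the cycle was computed.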